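`C/[N:3]=[N+:8](\C)[N-:1]C(=O)C(F)(F)F.CO/[CH:6]=[CH:9]/C>>CO[C@H:6]1[N:3](C)[N:8](C)[N:1](C(=O)C(F)(F)F)[C@@H:9]1C`

`CC(=O)[N-:1]/[N+:8](C)=[N:3]/C.CO/[CH:6]=[CH:9]/C>>CO[C@H:6]1[N:3](C)[N:8](C)[N:1](C(C)=O)[C@@H:9]1C`

The two reactions drawn here belong to one class: read from left to right, each is a 1,3-dipolar cycloaddition of an azimine to an alkene.

The alkene is the same in both reactions: a carbon-carbon double bond between C6 and C9, with a methoxy group on C6 and a methyl group on C9. The azimine keeps the same frame too, a chain of three nitrogens with N8 in the middle. N3 carries a methyl group and is double-bonded to N8. N8 carries a methyl group and the formal positive charge, and N1 carries the formal negative charge.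

The bond changes are shared as well. Two bonds form in the same step, N3-C6 and N1-C9. N3-N8 drops to a single bond, and C6-C9 drops to a single bond. No bond breaks outright, and the two partners end up as one molecule.

The one change is the group on N1. In the trifluoroacetyl member, N1 carries a trifluoroacetyl group, a carbonyl whose carbon also holds a trifluoromethyl group. In the acetyl member, N1 carries an acetyl group, the same carbonyl with a methyl group in that place. This group is bonded directly to N1, an atom that gains a new bond.

The product of each member is a saturated five-membered ring of three nitrogens and two carbons, neutral as drawn. Going round it, C6 is bonded to N3, N3 to N8, N8 to N1, N1 to C9, and C9 to C6.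

The geometries come from B3LYP-D3(BJ)/def2-SVP for both kinds of energy, the harmonic frequencies from the same level; the level and the medium stay the same throughout: B3LYP-D3(BJ)/def2-SVP, in the gas phase; a barrier means, for both members, the height above the separated molecules; a gap is called only where it is larger than 1.0 kcal/mol; zero-point-corrected means that the zero-point energy of the harmonic vibrations is added to the electronic energy. Each member's transition state is the exo one; the endo paths are not compared here. Endo and exo go by the alkene's methyl group here, and not by its ether group.

For the trifluoroacetyl member the barrier in electronic energy is 6.4 kcal/mol, for the acetyl member it is 9.1 kcal/mol: the two lie 2.7 kcal/mol apart, and the trifluoroacetyl member has the lower barrier.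

The barriers in the zero-point-corrected energy are 7.9 kcal/mol for the trifluoroacetyl member and 10.6 kcal/mol for the acetyl member: the trifluoroacetyl member has the lower one, by 2.7 kcal/mol.

The change from electronic energy to the zero-point-corrected energy moves the trifluoroacetyl member's barrier by +1.5 kcal/mol and the acetyl member's by +1.5 kcal/mol: taken as the acetyl member's barrier less the trifluoroacetyl member's, the gap is +2.7 kcal/mol before the change and after, no move to the tenth.

Over 189 counted pairs, made of 162 reactions of this class, a gap moves by 0.2 kcal/mol in the median where a barrier moves by 1.7 kcal/mol (sizes alone), and by 0.4 kcal/mol or less in eight pairs of ten; the order that is called in electronic energy, in 117 pairs, stands in the zero-point-corrected energy in 112, is turned round in none and is too close to call in 5; the count holds this pair too.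

If a further pair of this class is in question, the gap in the zero-point-corrected energy is usually found within 0.4 kcal/mol of the gap in electronic energy; a barrier by itself moves by 1.7 kcal/mol in the median, at least twice as far as a gap (0.2 kcal/mol); how true the harmonic treatment is lies outside these numbers.

Here the gap moves by 0.0 kcal/mol and so lies within the 0.4 kcal/mol that eight of ten keep; the order of the two holds, with the trifluoroacetyl member the lower in electronic energy as in the zero-point-corrected energy.

How often such an estimate holds was counted on some computed cases of the class; for further cases it may hold less often.

Outside that comparison, on the same geometries, the more reliable ωB97M-V/def2-TZVP gives electronic barriers of 15.5 kcal/mol for the trifluoroacetyl member and 16.6 kcal/mol for the acetyl member.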